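`CC[C:4]#[N+:1][N-:2]C.C[C:9]#[C:6]C(F)F`

Start with the groups at the reacting atoms. On the left-hand partner an ethyl group sits on C4 and a methyl group on N2, with N1 between those two atoms and carrying no group. On the alkyne, C9 carries a methyl group and C6 a difluoromethyl group. The reaction as drawn is `CC[C:4]#[N+:1][N-:2]C.C[C:9]#[C:6]C(F)F>>CC[c:4]1[n:1][n:2](C)[c:6](C(F)F)[c:9]1C`. Two bonds form, C4-C9 and N2-C6, and they close a five-membered ring that keeps all four groups.

As drawn, from left to right, this step is a 1,3-dipolar cycloaddition of a nitrile imine to an alkyne.

Anyone planning this step asks two things: how high is the climb, and where does it end? From the structures alone, one would expect a reactive dipole to meet simple alkynes readily. The forecaster argued that an alkyne substituted at both ends would raise the barrier. It expected alkyl groups on both ends of the dipole to add to that. It also reasoned that bending the linear dipole and the linear alkyne would cost energy. The difluoromethyl group should help a little by lowering the acceptor orbital of the alkyne. The forecaster reasoned that swapping the triple bond and the cumulated dipole for two sigma bonds and an aromatic ring should be strongly exothermic. It expected the neighbouring ring substituents to trim that only slightly.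

Now the climb itself. For what comes next, unless something else is named, barriers are counted from the complex of the two partners and given in electronic energy, in the gas phase, at ωB97M-V/def2-TZVP//B3LYP-D3(BJ)/def2-SVP. The calculation gives a barrier of 10.6 kcal/mol at ωB97M-V/def2-TZVP//B3LYP-D3(BJ)/def2-SVP in the gas phase, in electronic energy, above the complex of the two partners. The blind forecast of 15.0 kcal/mol for the barrier in electronic energy above the complex of the two partners at ωB97M-V/def2-TZVP//B3LYP-D3(BJ)/def2-SVP in the gas phase turned out 4.4 kcal/mol too high.

One saddle point can be quoted in several kinds of energy. Zero-point energy is the vibrational energy a molecule keeps even at absolute zero. With that term in, the saddle point shows a barrier of 11.1 kcal/mol at ωB97M-V/def2-TZVP//B3LYP-D3(BJ)/def2-SVP in the gas phase, in electronic energy with zero-point energy, above the complex of the two partners. Going from electronic energy to electronic energy with zero-point energy at B3LYP-D3(BJ)/def2-SVP in the gas phase moves the barrier, counted from the complex of the two partners, by 0.5 kcal/mol: the two values count as about the same. Enthalpy gives a barrier of 9.9 kcal/mol at ωB97M-V/def2-TZVP//B3LYP-D3(BJ)/def2-SVP in the gas phase, in enthalpy, above the complex of the two partners. The harmonic treatment of free energy comes to a barrier of 15.0 kcal/mol at ωB97M-V/def2-TZVP//B3LYP-D3(BJ)/def2-SVP in the gas phase, in free energy (harmonic, 1 atm), above the complex of the two partners. Going from electronic energy to free energy (harmonic, 1 atm) at B3LYP-D3(BJ)/def2-SVP in the gas phase raises the barrier, counted from the complex of the two partners, by 4.4 kcal/mol. Grimme's treatment of the low modes gives a barrier of 13.1 kcal/mol at ωB97M-V/def2-TZVP//B3LYP-D3(BJ)/def2-SVP in the gas phase, in free energy (low modes after Grimme, 1 atm), above the complex of the two partners. Switching the standard state leaves a barrier of 15.0 kcal/mol at ωB97M-V/def2-TZVP//B3LYP-D3(BJ)/def2-SVP in the gas phase, in free energy (harmonic, 1 M), above the complex of the two partners for the harmonic case and a barrier of 13.1 kcal/mol at ωB97M-V/def2-TZVP//B3LYP-D3(BJ)/def2-SVP in the gas phase, in free energy (low modes after Grimme, 1 M), above the complex of the two partners for the low-mode case.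

Next, keep the structures and change the method. Keeping the structures of the saddle point and of the minima on both sides as B3LYP-D3(BJ)/def2-SVP gave them, the barrier in electronic energy above the complex of the two partners in the gas phase is 8.9 kcal/mol at B3LYP-D3(BJ)/def2-SVP, 7.8 kcal/mol at B3LYP-D3(BJ)/6-31G(d), 9.9 kcal/mol at B3LYP-D3(BJ)/def2-TZVP, 12.3 kcal/mol at ωB97X-D/def2-TZVP and 10.6 kcal/mol at ωB97M-V/def2-TZVP. In electronic energy in the gas phase, the change from B3LYP-D3(BJ)/def2-SVP to ωB97X-D/def2-TZVP//B3LYP-D3(BJ)/def2-SVP raises the barrier, counted from the complex of the two partners, by 3.4 kcal/mol.

Solvent models come last. Going from the gas phase to a conductor-like polarizable continuum model of acetonitrile at B3LYP-D3(BJ)/def2-SVP, in electronic energy, moves the barrier, counted from the complex of the two partners, by 0.1 kcal/mol: the two values count as about the same, and going from the gas phase to the SMD (solvation model based on density) continuum model of acetonitrile at B3LYP-D3(BJ)/def2-SVP, in electronic energy, moves the barrier, counted from the complex of the two partners, by 0.5 kcal/mol: the two values count as about the same. Going from the gas phase to a conductor-like polarizable continuum model of toluene at B3LYP-D3(BJ)/def2-SVP, in electronic energy, moves the barrier, counted from the complex of the two partners, by 0.1 kcal/mol: the two values count as about the same, and going from the gas phase to the SMD (solvation model based on density) continuum model of toluene at B3LYP-D3(BJ)/def2-SVP, in electronic energy, moves the barrier, counted from the complex of the two partners, by 0.7 kcal/mol: the two values count as about the same.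

That leaves the far side of the saddle point, where the ring is finished. The path ends with a -103.1 kcal/mol reaction energy at B3LYP-D3(BJ)/def2-SVP in the gas phase, in electronic energy, between the minima at the two ends of the path. The second figure is a -106.3 kcal/mol reaction energy at ωB97M-V/def2-TZVP//B3LYP-D3(BJ)/def2-SVP in the gas phase, in electronic energy, between the minima at the two ends of the path. The blind forecast of -72.0 kcal/mol for the reaction energy in electronic energy between the minima at the two ends of the path at ωB97M-V/def2-TZVP//B3LYP-D3(BJ)/def2-SVP in the gas phase turned out 34.3 kcal/mol too high.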